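`c1ccc([C@H](C(N2CCC([CH2:1][N:4]3[CH2:3][CH2:7][CH:5]([CH2:2]O)[CH2:6][CH2:8]3)CC2)=O)NC(=O)c2cc3[nH]ccc3cc2)cc1`

We start with the groups beside the moving ring: a hydroxymethyl carbon, C2, hangs from C5, and a methylene carbon, C1, hangs from N4 and links to another piperidine ring, whose nitrogen carries an amide chain ending in a phenyl ring and an indole. We draw it: `c1ccc([C@H](C(N2CCC([CH2:1][N:4]3[CH2:3][CH2:7][CH:5]([CH2:2]O)[CH2:6][CH2:8]3)CC2)=O)NC(=O)c2cc3[nH]ccc3cc2)cc1`

The atoms that move are C3, C7, C5, C6, C8 and N4, with N4 and C5 facing each other across the ring. The step is a piperidine ring passing out of its chair. In the chair, C2 on C5 is axial and C1 on N4 is equatorial. The origin of both energies and geometries is OrbMol v2 (a neural network potential).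

The forecaster began from the parent ring, with its sizeable climb to the transition region and its twist-boat well above the chair, and trimmed both values a little because nitrogen carried no axial hydrogen and had shorter bonds. The forecaster then judged that this chair was not the best chair, since axial C2 suffered gauche contacts with the axial hydrogens on C3 and C8. Leaving the chair, the forecaster reasoned, partly released that strain, as C2 could swing outward to a pseudo-equatorial place in the twist-boat, and both barrier and end energy came down against the parent ring. The hydroxyl and the nitrogen lone pair lay on opposite faces, which ruled out a large stabilising hydrogen bond in the twist-boat without inversion at nitrogen. C1 and C2 shared a face but were thought to splay apart in a twist form, and the distant amide and aromatic parts were counted as spectators.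

Now we turn to the calculation. A chair stands at the start and a twist-boat at the end. The zero is the starting minimum, in gas-phase electronic energy. We find a barrier of 9.1 kcal/mol. The path was followed from a single starting conformer. For the barrier the guess came to 9.5 kcal/mol, 0.4 kcal/mol too high. The step ends 4.4 kcal/mol above its start. That leaves 4.7 kcal/mol for the reverse step. The guess for the end minus the start, 4.0 kcal/mol, was 0.4 kcal/mol too low. We follow the ring and its nitrogen along the path. The total pucker of the ring goes from 0.56 Å in the chair to 0.59 Å in the transition state and to 0.79 Å in the twist-boat. The angle sum at N4 is about 335° in the chair, 331° in the transition state and about 335° in the twist-boat. The potential was built to copy ωB97M-V in def2-TZVPD. A chair with an axial group need not be the lower of the ring's two chairs. The step stops short of the other chair, which was left out.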